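`CN(C)[C:5]([O:9][C@@H:3](C)[CH:2]=[CH2:6])=[CH2:8]`

Student: If a paper quotes one barrier for this rearrangement, how far does that number depend on the level at which it was obtained?

Tutor: Begin with the six atoms in which every bond change takes place: C8, C5, O9, C3, C2 and C6. In the reactant `CN(C)[C:5]([O:9][C@@H:3](C)[CH:2]=[CH2:6])=[CH2:8]` they stand in a chain. C8 is doubly bonded to C5, C5 carries the dimethylamino group and is singly bonded to O9, O9 is bonded to C3, which bears a methyl group, and C3 is joined to the vinyl unit made of C2 and C6. The two ends of that chain, C8 and C6, are both methylene carbons. Now read the product `CN(C)[C:5](=[O:9])[CH2:8][CH2:6]/[CH:2]=[CH:3]\C`. C8-C6 forms, which is the one new bond. O9-C3 breaks. C5-O9 rises to a double bond, which gives the amide carbonyl, and C3-C2 rises to a double bond as well. C8-C5 drops to a single bond, and C2-C6 drops to a single bond. At the saddle point the reacting atoms close into a ring of six atoms, and the calculation finds it in the boat shape.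

The saddle point and the minima on both sides were optimised at B3LYP-D3(BJ)/def2-SVP in the gas phase. Each of the other two levels is a single point on those structures. That leaves two things open. What does going from the level of the geometries to each of the other two do to the barrier? And how high is the barrier at each of the three?

Before any energy, the convention: barriers are counted from the reactant at its lowest located minimum; unless something else is named they are given in electronic energy, in the gas phase, at B3LYP-D3(BJ)/def2-SVP.

Take the shifts in turn, one basis set after the other. Set against B3LYP-D3(BJ)/def2-SVP, M06-2X/6-311+G(d,p)//B3LYP-D3(BJ)/def2-SVP raises the barrier, counted from the reactant at its lowest located minimum, by 6.9 kcal/mol, both in electronic energy in the gas phase. For the second of the two single-point levels, set against B3LYP-D3(BJ)/def2-SVP, M06-2X/def2-TZVP//B3LYP-D3(BJ)/def2-SVP raises the barrier, counted from the reactant at its lowest located minimum, by 7.7 kcal/mol, both in electronic energy in the gas phase.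

Now the barriers themselves, in the same order of levels: keeping the structures of the saddle point and of the minima on both sides as B3LYP-D3(BJ)/def2-SVP gave them, the barrier in electronic energy above the reactant at its lowest located minimum in the gas phase is 21.1 kcal/mol at B3LYP-D3(BJ)/def2-SVP, 28.0 kcal/mol at M06-2X/6-311+G(d,p) and 28.8 kcal/mol at M06-2X/def2-TZVP.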